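Which bonds change in the step `C[S@:5](=[O:7])[CH2:2][CH2:9]c1cccc(F)c1>>C[S:5][OH:7].Fc1cccc([CH:9]=[CH2:2])c1`, and what barrier does it have? As drawn, from left to right, this step is a sulfoxide syn elimination. In the reactant, S5 is a stereocentre as drawn and carries a methyl group, C2 and a doubly bonded O7. C2 is a methylene carbon bonded to S5 and C9. C9 is a second methylene carbon; it bears H9, another hydrogen and a phenyl ring with fluorine meta to the chain. H9 passes from C9 to O7. The H9-O7 bond forms, and the H9-C9 bond breaks. The C2-S5 bond breaks in the same step, and C9-C2 rises to a double bond. The sulfur-oxygen link is drawn double in the reactant and single in the product. One product is methanesulfenic acid, in which S5 bears the methyl group and O7, and O7 bears the former H9. The other is a fluorostyrene, with C2 as the terminal methylene carbon of its vinyl group and C9 attached to the ring. A barrier is counted from the reactant at its lowest located minimum; a solvent model enters by single points alone, on the geometries optimised in the gas phase; one level serves throughout, B3LYP-D3(BJ)/def2-SVP, and the energies are electronic. For this step the calculation gives a barrier of 23.3 kcal/mol in the gas phase and of 25.2 kcal/mol in a conductor-like polarizable continuum model of acetonitrile; the shift with the change of medium is +1.9 kcal/mol. Looking at all 106 counted steps of this class, the shifts centre on a median of +2.0 kcal/mol, with eight of ten inside +0.8 kcal/mol to +3.0 kcal/mol; this step, itself counted, lies within that span. Should a further step of the class come up, add 2.0 kcal/mol to the value in the gas phase, and the result estimates that step's barrier in the conductor-like model of acetonitrile, the margin being 1.2 kcal/mol (so far does the span reach from its median); that margin is on the change of medium alone; more than half of the median shift is margin here (1.2 kcal/mol of 2.0 kcal/mol): the direction carries to a further step, the size much less so. With this step's own numbers the rule reads 23.3 kcal/mol plus 2.0 kcal/mol, or 25.3 kcal/mol, beside 25.2 kcal/mol computed in the conductor-like model of acetonitrile; the two lie 0.1 kcal/mol apart, inside the margin; with nothing added the gap would be 1.9 kcal/mol. This step's gas-phase barrier is better taken from ωB97M-V/def2-TZVP, which on the same geometries gives 34.1 kcal/mol.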